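Consider the reactant end of the path, where the ring of the lactone is still whole and no bond has begun to change. The reaction as drawn is `O=[C:6]1[CH2:8]/[C:7](=C\c2ccoc2)[O:5]1>>O=[C:6]=[CH2:8].C(c1ccoc1)=[C:7]=[O:5]`. The ring of the reactant has four atoms. O5 is bonded to C6 and to C7, and C8, a methylene carbon, links C6 to C7. C6 also carries a carbonyl oxygen outside the ring. C7 carries an exocyclic double bond to a carbon that bears a furan ring, and that whole side chain stays on C7 throughout the drawn change.

The step drawn here, read from left to right, is a [2+2] cycloreversion of a 4-alkylidene beta-lactone to two ketenes.

Two bonds break, C8-C7 and C6-O5. What remains of the ring is two pairs of atoms: C6 stays bonded to C8, and O5 stays bonded to C7. C8-C6 rises to a double bond in `[CH2:8]=[C:6]=O`, the ketene that keeps the carbonyl oxygen of C6. O5-C7 rises to a double bond in `O=C=Cc1ccoc1`, the ketene that keeps the furan ring.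

To follow these changes along the path, two conventions are needed. In what follows, energies are given in electronic energy at B3LYP-D3(BJ)/def2-SVP in the gas phase, unless something else is named, and a barrier is counted from the minimum at the reactant end of the path. For the bonds, the bond orders are of Wiberg's kind, in the IAO basis and the charges are IAO charges.

The bonds to watch are the two ring bonds C8-C7 and C6-O5: 1% into the stretch of the path in which the bonds change, the electronic energy at B3LYP-D3(BJ)/def2-SVP in the gas phase stands at 19.1 kcal/mol above the minimum at the reactant end of the path; C8-C7 is 1.51 Å long (bond order 0.98), C6-O5 is 1.45 Å long (0.91). The drawing leaves open how the changes in these two ring bonds are spaced along the path. Do they change together, or one after the other? Along the path C6-O5 changes before C8-C7. In the calculation, C6-O5 reaches half of its change at 30% of the stretch of the path in which the bonds change, while C8-C7 reaches half of its change at 68% of that stretch. Along the path the bonds change in one stage.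

Where on the path does the transition state lie? The transition state lies at 57% of the stretch of the path in which the bonds change. C6-O5 is further along than C8-C7 at the transition state. The two breaking bonds have made 58% of their change in bond order at the transition state, on average: by that measure (under 40% early, over 60% late) it is central; where it lies on the way, in per cent of the stretch, is another measure.

How high does the transition state stand? In the calculation, the climb to it comes out as a barrier of 49.2 kcal/mol in electronic energy above the minimum at the reactant end of the path at B3LYP-D3(BJ)/def2-SVP in the gas phase. Beside it stands a barrier of 50.5 kcal/mol in electronic energy above the minimum at the reactant end of the path at ωB97M-V/def2-TZVP//B3LYP-D3(BJ)/def2-SVP in the gas phase.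

The same two bonds, C6-O5 and C8-C7, are the ones to read next on the path: 51% into the stretch of the path in which the bonds change, the electronic energy at B3LYP-D3(BJ)/def2-SVP in the gas phase stands at 48.5 kcal/mol above the minimum at the reactant end of the path; C8-C7 is 1.61 Å long (bond order 0.79), C6-O5 is 2.32 Å long (0.21). The point at 51% of that stretch is not the path's end: its energy stands 24.1 kcal/mol above the minimum at the product end of the path. The calculation assigns the step a reaction energy in electronic energy between the minima at the two ends of the path at B3LYP-D3(BJ)/def2-SVP in the gas phase that comes to 24.4 kcal/mol.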